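The forecaster had the drawn structures, the bonds that change, the level and the medium in front of it, and the calculation's numbers stayed hidden from it. It had to work from this step: `C/[N:7]=[N+:9](\C)[N-:8]c1ccc(Br)cc1.C[C:5]#[CH:2]>>C[N:7]1[N:9](C)[N:8](c2ccc(Br)cc2)[CH:2]=[C:5]1C`. As drawn, from left to right, this step is a 1,3-dipolar cycloaddition of an azimine to an alkyne. Partner A is `C/[N:7]=[N+:9](\C)[N-:8]c1ccc(Br)cc1`, which bears N7, N8 and N9, and partner B is `[CH:2]#[C:5]C`, which bears C2 and C5.

Start with what the drawing shows. In partner A the three nitrogens stand in a row. N7 carries a methyl group, N9 in the middle carries another, and N8 carries the aryl ring with its bromine and also the formal negative charge. In partner B, C5 carries the methyl group and C2 is the terminal carbon with its hydrogen. N7-C5 forms and N8-C2 forms, and a five-membered ring closes from N7, N9, N8, C2 and C5. C5-C2 ends as a double bond, and N7-N9 drops to a single bond.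

The forecaster reasoned that N8 would be the stronger nucleophile of the two nitrogen ends and that C2 would be the easier carbon to reach. It expected N8-C2 to be the shorter forming bond at the transition state, and it expected N7-C5, with a methyl group on C5, to trail slightly. Both partners would have to bend on the way up, and the forecaster thought that this cost would be appreciable. The forecaster expected no strong acceleration from charge transfer, and it reasoned that the barrier would rest on the bending cost. The forecaster concluded that the transition state would sit centrally along the path, given partial formation of both bonds.

Now the optimised saddle point, starting with the end that has a methyl group on both of its atoms. The optimised structure has N7-C5 at 2.12 Å at the transition state. The forecast of 2.25 Å for N7-C5 is 0.13 Å longer than the calculated value and counts as a hit. Across the ring stands N8-C2 at 2.16 Å. The forecast of 2.15 Å for N8-C2 is 0.01 Å shorter than the calculated value and counts as a hit. N7-C5 at the transition state, 2.12 Å, is shorter than N8-C2, 2.16 Å. The finished ring has N7-C5 at 1.40 Å at the product end of the path and N8-C2 at 1.44 Å.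

Distances are one measure, and bond orders are another. The charges are IAO charges and the bond orders are of Wiberg's kind, in the IAO basis, at B3LYP-D3(BJ)/def2-SVP. The bond order of N7-C5 at the transition state, 0.36, and that of N8-C2, 0.33, are about the same. N7-C5 has covered 33% of the way to its product bond order at the transition state, and N8-C2 has covered 32% of the way to its product bond order. On average the two forming bonds stand at 33% of their change in bond order. The blind forecast that the transition state would be central does not hold: the saddle point is early. N7-C5 and N8-C2 are about equally far along at the transition state, with a synchronicity of 1.00 at the transition state. Along the path N8-C2 and N7-C5 change together, and the path has a single stage. The ring's other bonds at the transition state come to N7-N9 with a bond order of 1.28 at the transition state, N9-N8 with a bond order of 1.26 and C5-C2 with a bond order of 2.45.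

Next, the orbitals of the two molecules as they meet. Partner A has the HOMO of partner A at -5.5 eV at B3LYP-D3(BJ)/def2-SVP and the LUMO of partner A at -1.6 eV at B3LYP-D3(BJ)/def2-SVP. Partner B has the HOMO of partner B at -7.3 eV at B3LYP-D3(BJ)/def2-SVP and the LUMO of partner B at 1.3 eV at B3LYP-D3(BJ)/def2-SVP. Pairing them up, the gap from the HOMO of partner A to the LUMO of partner B at B3LYP-D3(BJ)/def2-SVP, 6.8 eV, is larger than the gap from the HOMO of partner B to the LUMO of partner A at B3LYP-D3(BJ)/def2-SVP, 5.7 eV.

That leaves the energy of the step. Energies are given in enthalpy at ωB97M-V/def2-TZVP//B3LYP-D3(BJ)/def2-SVP in the gas phase, unless something else is named, and a barrier is counted from the separated molecules. Pulling each molecule into its saddle-point shape has a price: the electronic distortion energy of partner B at B3LYP-D3(BJ)/def2-SVP in the gas phase, 12.2 kcal/mol, is smaller than that of partner A, 16.2 kcal/mol. Against that stands an electronic interaction energy of -13.5 kcal/mol between the two distorted partners at the transition state at B3LYP-D3(BJ)/def2-SVP in the gas phase. The whole step, from the two molecules to the ring, comes with a -53.5 kcal/mol reaction energy in enthalpy between the separate, relaxed molecules of the two sides at ωB97M-V/def2-TZVP//B3LYP-D3(BJ)/def2-SVP in the gas phase. For the climb itself, one figure from the calculation is a 14.8 kcal/mol barrier in electronic energy above the separated molecules at B3LYP-D3(BJ)/def2-SVP in the gas phase. Next comes an 18.4 kcal/mol barrier in enthalpy above the separated molecules at ωB97M-V/def2-TZVP//B3LYP-D3(BJ)/def2-SVP in the gas phase. The blind forecast of 19.0 kcal/mol for the barrier in enthalpy above the separated molecules at ωB97M-V/def2-TZVP//B3LYP-D3(BJ)/def2-SVP in the gas phase lies 0.6 kcal/mol over the calculated value and counts as a hit.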